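`[CH:5]#[N+:1][O-:6].C[C:4](C)=[CH:2]C=O>>C[C:4]1(C)[CH:5]=[N:1][O:6][C@H:2]1C=O`

`[CH:5]#[N+:1][O-:6].CC(=O)O[CH:2]=[C:4](C)C>>CC(=O)O[C@H:2]1[O:6][N:1]=[CH:5][C:4]1(C)C`

As drawn, from left to right, either reaction is a 1,3-dipolar cycloaddition of a nitrile oxide to an alkene.

The formyl member and the acetoxy member start from the same nitrile oxide: C5 carries one hydrogen and a triple bond to N1, which bears the positive formal charge, and N1 is bonded to O6, which bears the negative one. The alkene partners also share a common frame, in which C4 carries two methyl groups and a double bond to C2, and C2 carries one hydrogen. In both reactions C5 bonds to C4 and O6 bonds to C2, so C5-C4 and O6-C2 are the two new bonds. C4-C2 drops to a single bond and C5-N1 drops to a double bond; no bond breaks as drawn. The one group that differs stands directly on C2, an atom that gains a bond. In the formyl member this is a formyl group, attached through its carbon; in the acetoxy member it is an acetoxy group, attached through its singly bonded oxygen. Each product is an uncharged five-membered ring of C4, C5, N1, O6 and C2. The two methyl groups remain on C4, and C2, now a stereocentre, carries the formyl or acetoxy group beside ring atom O6.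

The barriers are given in electronic energy, all of them at B3LYP-D3(BJ)/def2-SVP; the two barriers have the same kind of zero: the separated molecules; which barrier is the lower is said only for gaps over 1.0 kcal/mol; no structure is optimised anew in the solvent model: the geometries are the gas-phase ones.

In the gas phase one finds a barrier of 11.5 kcal/mol for the formyl member and of 12.8 kcal/mol for the acetoxy member; the formyl member's is the lower by 1.3 kcal/mol.

The formyl member comes to a barrier of 12.2 kcal/mol in a conductor-like polarizable continuum model of toluene, the acetoxy member to one of 13.4 kcal/mol: the formyl member has the lower barrier, by 1.2 kcal/mol.

Going from the gas phase to the conductor-like model of toluene, the barrier of the formyl member moves by +0.7 kcal/mol, that of the acetoxy member by +0.6 kcal/mol; taken as the acetoxy member's barrier less the formyl member's, the gap is +1.3 kcal/mol in the gas phase and +1.2 kcal/mol in the conductor-like model of toluene, a move of 0.1 kcal/mol.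

Over 781 counted pairs, made of 884 reactions of this class, the median size of a barrier's move is 0.9 kcal/mol, that of a gap's move 0.2 kcal/mol; 0.4 kcal/mol or less is the move of eight gaps in ten; of the 445 pairs whose gap is called in the gas phase, the order in the conductor-like model of toluene is the same in 420, the reverse in none and too close to call in 25; this pair is one of those counted.

When a further pair of the class is taken up, the gap in the conductor-like model of toluene is estimated as the gap in the gas phase, plus or minus 0.4 kcal/mol in eight cases of ten; against a gap's 0.2 kcal/mol, a barrier's own median move is 0.9 kcal/mol: twice as much or more; what is counted is what the change of medium does to a pair's gap, not the error of the continuum model.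

With 0.1 kcal/mol, the move of this pair's gap lies within the allowance of 0.4 kcal/mol; and the order stands: the lower barrier is the formyl member's in the gas phase and in the conductor-like model of toluene.

How often such an estimate holds was counted on some computed cases of the class; for further cases it may hold less often.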